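In `Br[C:7]#[N+:5][O-:6].COC(=O)[C:3]#[C:4]C(F)(F)F>>COC(=O)[c:3]1[o:6][n:5][c:7](Br)[c:4]1C(F)(F)F`, two bonds have to be made, C7-C4 and O6-C3, and no bond has to be broken outright; C7-N5 and C4-C3 are triple bonds as drawn, and each drops to a double bond. As drawn, from left to right, this step is a 1,3-dipolar cycloaddition of a nitrile oxide to an alkyne. The nitrile oxide is `Br[C:7]#[N+:5][O-:6]`. Its chain starts at the bromine on C7 and continues through the triple bond to N5, which carries a formal positive charge, and on to O6, which carries a formal negative charge. C7 and O6 are the two ends of this three-atom unit, and each of them takes up one of the new bonds. The alkyne is `COC(=O)[C:3]#[C:4]C(F)(F)F`. Its triple bond joins C3 and C4, and both carbons carry a substituent, so neither bears a hydrogen. C3 bears the methyl ester group through the carbonyl carbon of the ester, and C4 bears the trifluoromethyl group. The reaction as drawn joins the bromine-bearing carbon to the carbon with the trifluoromethyl group, and the oxygen to the carbon with the ester group. At the saddle point, the reacting atoms C3, C4, C7, N5 and O6 form a ring of five atoms. The step joins two molecules into one, and every atom of both reactants appears in the product. That product, `COC(=O)[c:3]1[o:6][n:5][c:7](Br)[c:4]1C(F)(F)F`, is an isoxazole: it holds a new ring of five atoms in which oxygen and nitrogen are neighbours. In it, C3 bears O6 as well as the ester group, C4 bears C7 as well as the trifluoromethyl group, C7 keeps its bromine, and the formal charges are gone. Counted from the separated molecules; in this class two molecules meet at the saddle point; all at B3LYP-D3(BJ)/def2-SVP, geometries and harmonic frequencies too, as ideal gases at 298.15 K and 1 atm each. The Gibbs free energy of activation is the electronic barrier plus the changes in zero-point energy and thermal enthalpy, plus the entropy term, which is minus the temperature times the change in entropy. In electronic energy 3.9 kcal/mol, in free energy 18.0 kcal/mol: this reaction's correction comes to +14.1 kcal/mol. Two molecules become one unit at the saddle point, so free motion turns into vibration: the entropy term alone comes to +14.3 kcal/mol. Over 118 counted reactions of the class: a median of +13.4 kcal/mol, +11.8 kcal/mol to +15.2 kcal/mol for four in five; here it lies inside that range. What to try on a further reaction of the class: add 13.4 kcal/mol, allow a margin of 1.8 kcal/mol; at least four cases in five stayed inside that. 3.9 kcal/mol plus 13.4 kcal/mol makes 17.3 kcal/mol; computed: 18.0 kcal/mol; the gap, 0.7 kcal/mol, lies inside the margin.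

How often such an estimate holds was counted on some computed cases of the class; for further cases it may hold less often.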